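`c1(O)c(O)cc(cc1)/C=C/C(Nc1[c:8]c(c(OCC(O)=O)cc1)N(C(C)=O)C[CH:4]=[CH2:2])=O`

The bonds to watch are C2-C8 and C2-C4, in this reaction: `c1(O)c(O)cc(cc1)/C=C/C(Nc1[c:8]c(c(OCC(O)=O)cc1)N(C(C)=O)C[CH:4]=[CH2:2])=O>>N(c1ccc(OCC(O)=O)c2N(C(C)=O)C[CH:4][CH2:2][c:8]21)C(=O)/C=C/c1cc(O)c(O)cc1`. C2-C8 forms. C2-C4 falls to a single bond, and its two atoms stay joined. The drawn structures mark no bond that comes apart. The change drawn is a closure of a six-membered ring by an aryl radical at an allyl group.

In the reactant the unpaired electron sits on C8. This ring carbon stands between two others: one bears the nitrogen with the acetyl and allyl groups, and the other bears the amide nitrogen of the side chain with the dihydroxyphenyl ring. C2 is the terminal methylene carbon of the allyl group. C4 is the neighbouring carbon of the double bond, joined to the methylene group on nitrogen. In the product the unpaired electron sits on C4.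

How close are C2 and C8 at the saddle point, and how far has C2-C4 stretched there? In the reactant the double bond shows C2-C4 of length 1.32 Å at the start of the path. The transition state has C2-C8 measuring 2.35 Å at the saddle point, along with C2-C4 of length 1.35 Å at the transition state. The product shows a C2-C8 length of 1.51 Å at the path's product end and C2-C4 measuring 1.49 Å at the end of the path.

How high is the barrier to this closure, and where does the step end? A neural network potential named OrbMol v2 produced both energies and geometries. Here counting starts at the minimum at the start of the path, with gas-phase electronic energy. In the calculation the closure has a barrier that comes to 3.6 kcal/mol. For the product, with its new ring and its unpaired electron on C4, the calculation finds a reaction energy of -38.3 kcal/mol between the two end minima. The barrier comes from one initial conformer. The potential imitates ωB97M-V with def2-TZVPD.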